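Take the drawn reaction and look at what surrounds the reacting atoms: `c1(cc(O)cc2-c3c4c(cc([c:3]c4C([C@H](c4ccc(cc4)O)c21)=O)OC[CH:5]=[CH2:2])oc3-c1ccc(O)cc1)O>>c12c(cc(O)cc2O)-c2c(oc3c2c(C([C@@H]1c1ccc(O)cc1)=O)[c:3]1c(OC[C@H:5]1[CH2:2])c3)-c1ccc(cc1)O`. What sits at C3? It is a ring carbon of the aromatic core, drawn with an unpaired electron and carrying neither hydrogen nor substituent. What sits next to it? One ring neighbour carries the ketone carbonyl, and the other carries the ether oxygen of the allyl group. That oxygen is bonded to a methylene carbon, the methylene carbon is bonded to C5, and C5 is double-bonded to the terminal carbon C2.

Which bonds have to change? One bond forms, C5-C3, and no bond breaks. C2-C5 turns into a single bond, and in the product C2 is a methylene end bearing the unpaired electron. The reaction is a five-membered ring closure by an aryl radical on an allyl group.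

So you have two questions about geometry. How far apart are C5 and C3 at the transition state, and how much has the double bond stretched there? You find C5-C3 at 2.37 Å at the transition state, with C2-C5 measuring 1.34 Å in the transition state. Now place beside these C2-C5 measuring 1.32 Å at the start of the path. Then compare C5-C3 measuring 1.52 Å at the path's end and C2-C5 measuring 1.49 Å at the product end.

What about the energies? One convention first: barriers start from the path's first minimum, as gas-phase free energy (low modes after Grimme, 298 K, 1 atm). The origin of both geometries and energies is the neural network potential OrbMol v2. How high is the climb? This ring closure has a 2.6 kcal/mol barrier. And where does the step finish? The computation shows a -34.7 kcal/mol reaction energy from start to end of the path. The path started from one starting conformer. The potential was built to copy ωB97M-V/def2-TZVPD.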